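In `O=C1CC[N+:4](=[CH2:5])[N-:8]1.OC[C:3]#[CH:1]>>O=C1CC[N:4]2[CH2:5][CH:1]=[C:3](CO)[N:8]12`, C5 is the methylene end on N4, and N4 carries a formal positive charge. N8 sits next to it with a formal negative charge and is bonded to the ring carbonyl carbon. In the other molecule, C3 bears the hydroxymethyl group and C1 is the terminal carbon. As drawn, C5-C1 forms and N8-C3 forms. C5-N4 drops to a single bond, and C1-C3 drops to a double bond. The product `O=C1CCN2CC=C(CO)N12` holds two fused five-membered rings.

The step drawn here, read from left to right, is a 1,3-dipolar cycloaddition of an azomethine imine to an alkyne.

The forecaster reasoned that the carbonyl next to N8 would spread the negative charge and make the dipole less reactive. It judged the alkyne nearly unactivated, with the hydroxymethyl group as a weak donor. Bending the linear alkyne and pyramidalising N8 should add to the cost of reaching the saddle point. For the overall energy change, the forecaster expected a release of energy from trading two pi bonds for two sigma bonds. It also expected a gain from quenching the charge separation of the dipole. Giving up the amide-like stabilisation of N8 should return part of that gain.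

Before any energy is quoted, the convention needs stating: what follows is electronic energy at ωB97M-V/def2-TZVP on geometries from B3LYP-D3(BJ)/def2-SVP in the gas phase, with each barrier counted from the separated molecules, wherever nothing else is named. For the saddle point, the calculation has a barrier of 3.7 kcal/mol in electronic energy above the separated molecules at ωB97M-V/def2-TZVP//B3LYP-D3(BJ)/def2-SVP in the gas phase. The blind forecast of 17.0 kcal/mol for the barrier in electronic energy above the separated molecules at ωB97M-V/def2-TZVP//B3LYP-D3(BJ)/def2-SVP in the gas phase came out 13.3 kcal/mol too high.

That figure is one kind of energy among several. Including vibrational zero-point motion yields a barrier of 5.5 kcal/mol in electronic energy with zero-point energy above the separated molecules at ωB97M-V/def2-TZVP//B3LYP-D3(BJ)/def2-SVP in the gas phase. Enthalpy stands at a barrier of 4.5 kcal/mol in enthalpy above the separated molecules at ωB97M-V/def2-TZVP//B3LYP-D3(BJ)/def2-SVP in the gas phase.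

The free energy of activation is the difference in Gibbs free energy between the saddle point and the chosen starting species, at a stated temperature and standard state. The harmonic treatment yields a barrier of 19.4 kcal/mol in free energy (harmonic, 1 atm) above the separated molecules at ωB97M-V/def2-TZVP//B3LYP-D3(BJ)/def2-SVP in the gas phase. Handling the low modes after Grimme gives a barrier of 19.0 kcal/mol in free energy (low modes after Grimme, 1 atm) above the separated molecules at ωB97M-V/def2-TZVP//B3LYP-D3(BJ)/def2-SVP in the gas phase. A change of standard state then brings a barrier of 17.2 kcal/mol in free energy (low modes after Grimme, 1 M) above the separated molecules at ωB97M-V/def2-TZVP//B3LYP-D3(BJ)/def2-SVP in the gas phase. With the harmonic treatment, the same change of standard state brings a barrier of 17.5 kcal/mol in free energy (harmonic, 1 M) above the separated molecules at ωB97M-V/def2-TZVP//B3LYP-D3(BJ)/def2-SVP in the gas phase.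

The count can also start from the complex that the two partners form. From that zero, the calculation has a barrier of 14.4 kcal/mol in electronic energy above the complex of the two partners at ωB97M-V/def2-TZVP//B3LYP-D3(BJ)/def2-SVP in the gas phase. The same saddle point also carries a barrier of 16.6 kcal/mol in free energy (low modes after Grimme, 1 M) above the complex of the two partners at ωB97M-V/def2-TZVP//B3LYP-D3(BJ)/def2-SVP in the gas phase.

The step leads to the fused bicyclic product. The path has a -54.2 kcal/mol reaction energy in electronic energy between the minima at the two ends of the path at ωB97M-V/def2-TZVP//B3LYP-D3(BJ)/def2-SVP in the gas phase. Beside it stands a -55.1 kcal/mol reaction energy in electronic energy between the minima at the two ends of the path at B3LYP-D3(BJ)/def2-SVP in the gas phase. The two sides have a -65.5 kcal/mol reaction energy in electronic energy between the separate, relaxed molecules of the two sides at ωB97M-V/def2-TZVP//B3LYP-D3(BJ)/def2-SVP in the gas phase. The blind forecast of -50.0 kcal/mol for the reaction energy in electronic energy between the separate, relaxed molecules of the two sides at ωB97M-V/def2-TZVP//B3LYP-D3(BJ)/def2-SVP in the gas phase came out 15.5 kcal/mol too high.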